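How high is the barrier when this nitrile oxide closes a ring onto an alkyne, and how far does that figure differ from one setting to another?

The ring of atoms in which the bonds change can be read from the reaction as drawn: `CC(=O)[C:6]#[N+:9][O-:7].CC(C)[C:8]#[CH:2]>>CC(=O)[c:6]1[n:9][o:7][cH:2][c:8]1C(C)C`. Start on the left. The nitrile oxide `CC(=O)[C:6]#[N+:9][O-:7]` carries an acetyl group, and the carbonyl carbon of that group is attached to C6. A triple bond joins C6 to N9, which has a formal plus charge, and N9 is bonded to O7, which has a formal minus charge. This partner is therefore a chain of three atoms, with C6 and O7 at its two ends.

Now the alkyne `[CH:2]#[C:8]C(C)C`. C8 bears the isopropyl group, C2 bears the one hydrogen at the end of the molecule, and a triple bond joins the two carbons. This partner brings two atoms.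

Lay those two atoms across the ends of the chain, with C8 facing C6 and C2 facing O7. At the saddle point the reacting atoms form a ring of five atoms, running C6, N9, O7, C2, C8 and back to C6. C6-C8 and O7-C2 are the two new bonds, and both belong to the same step. Nothing leaves, and every atom of the two partners reappears in the product `CC(=O)c1nocc1C(C)C`.

That product is an isoxazole. O7 stands between N9 and C2, C6 still holds the acetyl group, C8 still holds the isopropyl group, and C2 still holds its hydrogen. The acetyl and isopropyl groups sit on neighbouring ring carbons. The formal charges on N9 and O7 are absent from the product as drawn, and the two triple bonds of the partners have become ring bonds. That is the step; its barrier comes next.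

Each number in a solvent rests on single points at the gas-phase geometries, in electronic energy at B3LYP-D3(BJ)/def2-SVP, and is set against the gas phase; the barrier is counted from the complex of the two partners; up to 0.5 kcal/mol counts as about the same. For this step the calculation finds a barrier of 13.9 kcal/mol in the gas phase. In acetonitrile the conductor-like model raises the barrier by 1.6 kcal/mol and SMD raises it by 2.0 kcal/mol. In toluene the conductor-like model raises the barrier by 0.8 kcal/mol and SMD raises it by 1.3 kcal/mol. In the conductor-like model the barrier comes out 0.8 kcal/mol higher in acetonitrile than in toluene. By charge is meant the IAO charge. As drawn, the labelled atoms are C6, N9 and O7 of the nitrile oxide and C8 and C2 of the alkyne; C6-C8 and O7-C2 are the new bonds at them, and N9-O7, C6-N9 and C8-C2 are the existing bonds that change in bond order. Signs aside, the labelled atoms bear 0.24 e less charge at the transition state than at the reactant end of the path. Of every 100 steps computed alike whose labelled atoms bear over 0.10 e less charge, signs aside, at the transition state, acetonitrile in the conductor-like model lowers the barrier in 31, leaves it about the same in 36 and raises it in 33: this step is one of the 33 with the higher barrier; in SMD acetonitrile raises this step's barrier.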